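On seeing `Clc1ccc(/[CH:1]=[S+:7]/[O-:6])cc1.Cl[C:9]#[CH:3]>>Clc1ccc([C@H:1]2[S:7][O:6][CH:3]=[C:9]2Cl)cc1`, the forecaster thought that the two ends of the sulfine were not equivalent. As drawn, from left to right, this step is a 1,3-dipolar cycloaddition of a sulfine (a thiocarbonyl oxide) to an alkyne. Partner A is `[O-:6]/[S+:7]=[CH:1]/c1ccc(Cl)cc1`, which bears C1, O6 and S7, and partner B is `[CH:3]#[C:9]Cl`, which bears C3 and C9.

Before anything else, a sceptic asks what the drawing itself settles. In partner A, C1 carries the chlorophenyl ring and a hydrogen, S7 stands between C1 and O6, and O6 is the terminal atom. In partner B, C9 carries the chlorine and C3 carries the hydrogen. C1-C9 and O6-C3 are the two new bonds, and they close a ring of five atoms: C1, C9, C3, O6 and S7. The drawing settles which atoms meet. It leaves open everything about the saddle point between the two ends of the path.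

The forecaster judged C1 to be the softer end of the dipole. It reasoned that the chlorine would make C9 the more electrophilic alkyne carbon, and that C1 and C9 should suit each other. O6 was thought to be the harder end, paired with the terminal carbon C3. From this the forecaster expected the carbon-carbon bond to be the more advanced of the two at the saddle point. The forecaster reasoned that the stiff pi system of the alkyne would resist the addition, and that a low-lying acceptor orbital on sulfur would help it. From these two considerations it expected a figure for the barrier above the complex. The forecaster pictured a central transition state, with the ring already organised and both forming bonds still beyond their final lengths.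

Is there a saddle point joining the two ends of the path? The calculation locates one with a single imaginary frequency of 453i cm-1. How long is the carbon-carbon contact there? The optimised structure has C1-C9 measuring 2.29 Å at the transition state, and the forecast of 2.25 Å for C1-C9 is 0.04 Å shorter than the calculated value and counts as a hit. For the carbon-oxygen contact the geometry gives O6-C3 measuring 2.10 Å; the forecast of 2.45 Å for O6-C3 is 0.35 Å longer than the calculated value. A length needs an end point to be judged against. The closed ring has C1-C9 measuring 1.51 Å at the product end of the path and O6-C3 measuring 1.35 Å.

How much bond exists at those distances? The bond orders are of Wiberg's kind, in the IAO basis and the charges are IAO charges, at B3LYP-D3(BJ)/def2-SVP. The saddle point carries a C1-C9 bond order of 0.29 at the transition state and an O6-C3 bond order of 0.32. For the three remaining bonds on the list of changes, the same structure has a C1-S7 bond order of 1.30, a C9-C3 bond order of 2.45 and an O6-S7 bond order of 1.15. How far along the way is that? C1-C9 has made 29% of its change in bond order, and O6-C3 has made 27% of its change in bond order. The two forming bonds have made 28% of their change in bond order on average. Where, then, does the saddle point lie on the path? The blind forecast that the transition state would be central does not hold: the saddle point is early.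

Do the two new bonds keep pace? At the transition state, C1-C9 and O6-C3 are about equally far along, and along the path C1-C9 and O6-C3 change together. Along the path the bonds change in one stage. The imaginary mode offers a further measure: C1-C9 makes up 56% of the stretching of the two forming bonds in the imaginary mode, and O6-C3 makes up 44% of the stretching of the two forming bonds in the imaginary mode. Has charge passed from one partner to the other? The saddle point shows a net charge of 0.01 e on partner A at the transition state and a net charge of -0.01 e on partner B at the transition state.

That leaves the cost. Unless something else is named, an energy here is an electronic energy at ωB97M-V/def2-TZVP on geometries from B3LYP-D3(BJ)/def2-SVP in the gas phase, and a barrier is counted from the complex of the two partners. A first account splits the cost by partner: the 9.4 kcal/mol of electronic energy to distort partner A, the 11.5 kcal/mol of electronic energy to distort partner B and the electronic interaction energy of -11.0 kcal/mol between them add up to the barrier of 9.9 kcal/mol in electronic energy above the separated molecules at B3LYP-D3(BJ)/def2-SVP in the gas phase. Of the two distortions, the electronic distortion energy of partner B at B3LYP-D3(BJ)/def2-SVP in the gas phase, 11.5 kcal/mol, is larger than that of partner A, 9.4 kcal/mol. Where does the path end, in energy? The closed ring comes with a reaction energy in electronic energy between the minima at the two ends of the path at ωB97M-V/def2-TZVP//B3LYP-D3(BJ)/def2-SVP in the gas phase that comes to -52.3 kcal/mol. One question remains, the height of the climb itself, and the calculation returns a 24.2 kcal/mol barrier in electronic energy above the complex of the two partners at ωB97M-V/def2-TZVP//B3LYP-D3(BJ)/def2-SVP in the gas phase. The blind forecast of 19.0 kcal/mol for the barrier in electronic energy above the complex of the two partners at ωB97M-V/def2-TZVP//B3LYP-D3(BJ)/def2-SVP in the gas phase lies 5.2 kcal/mol under the calculated value.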